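Bonds made and broken, straight from the labels of `O=C(c1cccc([C:8]#[N+:9][S-:1])c1)C(F)(F)F.C[CH:5]=[CH2:2]>>C[C@@H:5]1[C:8](c2cccc(C(=O)C(F)(F)F)c2)=[N:9][S:1][CH2:2]1`. The step drawn here, read from left to right, is a 1,3-dipolar cycloaddition of a nitrile sulfide to an alkene. Two bonds form, C8-C5 and S1-C2, and none breaks outright. C8-N9 drops to a double bond and C5-C2 drops to a single bond.

Now what each partner carries. The nitrile sulfide is a linear-drawn chain of three atoms, C8, N9 and S1, with a triple bond between C8 and N9, a formal plus charge on N9 and a formal minus charge on S1. Its carbon end, C8, is attached to a benzene ring. That ring has a second substituent, meta to C8: a ketone whose carbonyl carbon also bears a trifluoromethyl group. The ketone and the trifluoromethyl group stay untouched in this step, and none of their atoms carries a reacting label.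

The other partner is propene. C2 is its methylene end, with two hydrogens, and C5 carries one hydrogen and the methyl group. Note the pairing, easy to get backwards when redrawing: the carbon end C8 goes to the methyl-bearing C5, and the sulfur end S1 goes to the methylene end C2.

New in the product is a five-membered ring of C5, C8, N9, S1 and C2, with the formal charges gone. C8 keeps its aryl group, S1 now bears the methylene carbon C2, and C5 is a stereocentre, drawn as a single configuration, with its methyl group and hydrogen.

On geometries from B3LYP-D3(BJ)/def2-SVP throughout: electronic energies in the gas phase, with barriers from the separated molecules. At B3LYP-D3(BJ)/def2-SVP this step's barrier is 4.8 kcal/mol, at ωB97M-V/def2-TZVP 9.2 kcal/mol: a move by +4.4 kcal/mol. For that change the class's median is +5.1 kcal/mol over 453 steps computed alike; eight of ten lie between +4.1 kcal/mol and +6.2 kcal/mol; this step lies inside that span. For a next step of this class computed alike: add the class's median to the barrier at B3LYP-D3(BJ)/def2-SVP and allow for 1.1 kcal/mol: so near the sum came to the barrier at ωB97M-V/def2-TZVP in eight of ten or more of these steps. For this step the sum is 9.9 kcal/mol and the barrier at ωB97M-V/def2-TZVP 9.2 kcal/mol: 0.7 kcal/mol apart, within the allowance.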